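`C[C:1]#[N+:4][O-:3].C/[CH:2]=[CH:5]\CO>>C[C:1]1=[N:4][O:3][C@@H:2](C)[C@H:5]1CO`

`C[C:1]#[N+:4][O-:3].CO/[CH:5]=[CH:2]\C>>CO[C@H:5]1[C:1](C)=[N:4][O:3][C@H:2]1C`

As drawn, from left to right, either reaction is a 1,3-dipolar cycloaddition of a nitrile oxide to an alkene.

The single change between the two structures is the group on C5: the hydroxymethyl member bears a hydroxymethyl group there, attached through carbon, and the methoxy member bears a methoxy group, attached through oxygen. One partner in both members is acetonitrile oxide, the chain C1, N4, O3, with a methyl group on C1, a positive formal charge on N4 and a negative formal charge on O3. The other partner is an alkene with the double bond C5-C2 and a methyl group on C2. Two bonds form, C1-C5 and O3-C2, and no bond breaks as drawn. C1-N4 drops from a triple to a double bond, and C5-C2 drops to a single bond. The varied group stands directly on a reacting atom: C5 gains the bond to C1. Each product is an isoxazoline, a ring of five atoms closed through C1, N4, O3, C2 and C5, with the varied group still on C5.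

Gaps of 1.0 kcal/mol or less are left uncalled; the geometries come from B3LYP-D3(BJ)/def2-SVP for both levels; the barriers are given in electronic energy, in the gas phase; both members' barriers are counted from the separated molecules.

At B3LYP-D3(BJ)/def2-SVP one finds a barrier of 9.0 kcal/mol for the hydroxymethyl member and of 13.3 kcal/mol for the methoxy member: the hydroxymethyl member has the lower barrier, by 4.3 kcal/mol.

The barriers at B3LYP-D3(BJ)/def2-TZVP are 11.5 kcal/mol for the hydroxymethyl member and 16.1 kcal/mol for the methoxy member: the hydroxymethyl member has the lower barrier, by 4.6 kcal/mol.

Between B3LYP-D3(BJ)/def2-SVP and B3LYP-D3(BJ)/def2-TZVP the two barriers move by +2.5 kcal/mol (the hydroxymethyl member) and +2.8 kcal/mol (the methoxy member): the gap (the methoxy member's barrier less the hydroxymethyl member's) goes from +4.3 kcal/mol to +4.6 kcal/mol and so moves by 0.3 kcal/mol.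

With 781 pairs of 884 reactions of this class counted, the sizes of the moves have these medians: 2.8 kcal/mol for a barrier, 0.3 kcal/mol for a gap; for eight of ten gaps the move is 0.7 kcal/mol or less; 445 of the pairs have a gap that is called at B3LYP-D3(BJ)/def2-SVP: at B3LYP-D3(BJ)/def2-TZVP the order is kept in 378 of these, turned round in none and too close to call in 67; this pair is among those counted.

For a further pair of this class, the gap at B3LYP-D3(BJ)/def2-TZVP is usually found within 0.7 kcal/mol of the gap at B3LYP-D3(BJ)/def2-SVP; a barrier by itself moves by 2.8 kcal/mol in the median, at least twice as far as a gap (0.3 kcal/mol); none of these numbers says how accurate either level is.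

Here the gap moves by 0.3 kcal/mol, which is within the allowance of 0.7 kcal/mol; and the order stands: the lower barrier is the hydroxymethyl member's at B3LYP-D3(BJ)/def2-SVP and at B3LYP-D3(BJ)/def2-TZVP.

How often such an estimate holds was counted on some computed cases of the class; for further cases it may hold less often.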